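How high is the barrier of the step `Br[C:6]#[N+:9][O-:3].CS(=O)(=O)[C:1](C)=[CH2:5]>>CS(=O)(=O)[C@@:1]1(C)[O:3][N:9]=[C:6](Br)[CH2:5]1`, and how does that figure depend on the kind of energy and the starting point of the count?

C6 carries bromine and is joined to N9, and N9 carries the oxygen O3. On the other partner, C1 carries a methyl group and a methylsulfonyl group, and C5 is a methylene end. Two bonds form, C6-C5 and O3-C1, while C5-C1 drops to a single bond and C6-N9 drops from a triple to a double bond. The product holds a five-membered ring. The step drawn here, read from left to right, is a 1,3-dipolar cycloaddition of a nitrile oxide to an alkene.

The forecaster reasoned that the sulfonyl group would make C5 electrophilic. It argued that bromine on C6 would make the dipole reactive. It expected an early and asynchronous transition state. The methyl and sulfonyl groups on C1 should add some cost at that carbon. For the overall energy, the forecaster reasoned that two pi bonds would become two sigma bonds in the new ring. It expected that change to be strongly downhill. A new quaternary carbon at C1 and lost conjugation of the sulfonyl group with the alkene should trim that somewhat.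

Here the level is ωB97M-V/def2-TZVP//B3LYP-D3(BJ)/def2-SVP in the gas phase, energies are told in electronic energy and a barrier is measured from the separated molecules, save where something else is named. The calculation finds a barrier that comes to 8.3 kcal/mol above the separated molecules, in electronic energy at ωB97M-V/def2-TZVP//B3LYP-D3(BJ)/def2-SVP in the gas phase. The blind forecast of 11.0 kcal/mol for the barrier in electronic energy above the separated molecules at ωB97M-V/def2-TZVP//B3LYP-D3(BJ)/def2-SVP in the gas phase was 2.7 kcal/mol too high.

Next on the ladder of energies stands a barrier that comes to 8.9 kcal/mol above the separated molecules, in electronic energy with zero-point energy at ωB97M-V/def2-TZVP//B3LYP-D3(BJ)/def2-SVP in the gas phase. Enthalpy brings a barrier that comes to 8.3 kcal/mol above the separated molecules, in enthalpy at ωB97M-V/def2-TZVP//B3LYP-D3(BJ)/def2-SVP in the gas phase. The step to free energy yields a barrier that comes to 20.9 kcal/mol above the separated molecules, in free energy (harmonic, 1 atm) at ωB97M-V/def2-TZVP//B3LYP-D3(BJ)/def2-SVP in the gas phase. The treatment of low modes after Grimme places each vibration's entropy between that of a harmonic oscillator and that of a free rotor, the closer to the rotor the softer the vibration, while zero-point energy and enthalpy stay harmonic. With that treatment the result is a barrier that comes to 21.1 kcal/mol above the separated molecules, in free energy (low modes after Grimme, 1 atm) at ωB97M-V/def2-TZVP//B3LYP-D3(BJ)/def2-SVP in the gas phase. The other standard state gives a barrier that comes to 19.0 kcal/mol above the separated molecules, in free energy (harmonic, 1 M) at ωB97M-V/def2-TZVP//B3LYP-D3(BJ)/def2-SVP in the gas phase. With the Grimme treatment it gives a barrier that comes to 19.2 kcal/mol above the separated molecules, in free energy (low modes after Grimme, 1 M) at ωB97M-V/def2-TZVP//B3LYP-D3(BJ)/def2-SVP in the gas phase.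

Where does the count start? The complex of the two partners, the minimum at the reactant end of the path, is a second zero. From that minimum the electronic climb is a barrier that comes to 14.5 kcal/mol above the complex of the two partners, in electronic energy at ωB97M-V/def2-TZVP//B3LYP-D3(BJ)/def2-SVP in the gas phase. Enthalpy from the same zero comes to a barrier that comes to 13.5 kcal/mol above the complex of the two partners, in enthalpy at ωB97M-V/def2-TZVP//B3LYP-D3(BJ)/def2-SVP in the gas phase. Free energy from there reaches a barrier that comes to 17.4 kcal/mol above the complex of the two partners, in free energy (harmonic, 1 atm) at ωB97M-V/def2-TZVP//B3LYP-D3(BJ)/def2-SVP in the gas phase. The Grimme treatment from there stands at a barrier that comes to 16.1 kcal/mol above the complex of the two partners, in free energy (low modes after Grimme, 1 atm) at ωB97M-V/def2-TZVP//B3LYP-D3(BJ)/def2-SVP in the gas phase.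

The path ends in the ring `C[C@@]1(S(C)(=O)=O)CC(Br)=NO1`. The step has a -53.7 kcal/mol reaction energy between the minima at the two ends of the path, in electronic energy at ωB97M-V/def2-TZVP//B3LYP-D3(BJ)/def2-SVP in the gas phase. It also has a -46.2 kcal/mol reaction energy between the minima at the two ends of the path, in electronic energy at B3LYP-D3(BJ)/def2-SVP in the gas phase. The molecules on their own have a -60.0 kcal/mol reaction energy between the separate, relaxed molecules of the two sides, in electronic energy at ωB97M-V/def2-TZVP//B3LYP-D3(BJ)/def2-SVP in the gas phase. The blind forecast of -43.0 kcal/mol for the reaction energy in electronic energy between the separate, relaxed molecules of the two sides at ωB97M-V/def2-TZVP//B3LYP-D3(BJ)/def2-SVP in the gas phase was 17.0 kcal/mol too high.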